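Read the structures before anything else. Both reactions use the same alkene, `N#C/[CH:6]=[CH:5]\C#N`, with one cyano group on C5 and one on C6. The dienes are `[CH2:9]=[CH:1]/[CH:2]=[CH:4]/C`, the methyl member, and `[CH2:9]=[CH:1]/[CH:2]=[CH:4]/OC(C)=O`, the acetoxy member. They differ in the group on C4, and C4 is an atom that gains a bond: C4-C5 forms, and at the other end of the diene C9-C6 forms. In the acetoxy member an oxygen joins the group to C4, and in the methyl member a carbon does. C9 is a plain methylene end. C1-C2 rises to a double bond, while C9-C1, C2-C4 and C6-C5 drop to single bonds. In each member the reacting atoms form a ring of six atoms, and the transition state is endo.

What could one group do that the other cannot? The forecaster reasoned that the two cyano groups should put the reaction under the control of donation from the diene into the alkene. The forecaster thought the methyl group would donate only weakly. The forecaster argued that the lone pairs on the acetoxy oxygen would conjugate with the diene and lift its highest occupied orbital more strongly. The forecaster judged that the carbonyl of that group would pull part of this donation back. The forecaster concluded that the acetoxy member should have the lower barrier, and it guessed how wide the gap would be.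

Energies are given in electronic energy at ωB97M-V/def2-TZVP//B3LYP-D3(BJ)/def2-SVP in the gas phase, unless something else is named, and a barrier is counted from the separated molecules. The blind forecast that the acetoxy member would have the lower barrier holds: the barrier in electronic energy above the separated molecules at ωB97M-V/def2-TZVP//B3LYP-D3(BJ)/def2-SVP in the gas phase for the acetoxy member, 13.4 kcal/mol, is lower than that for the methyl member, 15.5 kcal/mol. On the width of the gap, the blind forecast of 2.0 kcal/mol for the gap by which the acetoxy member would lie below the other, both barriers taken in electronic energy above the separated molecules at ωB97M-V/def2-TZVP//B3LYP-D3(BJ)/def2-SVP in the gas phase, came out 0.1 kcal/mol too small, which counts as a hit. In the calculation, the barrier in electronic energy above the separated molecules at ωB97M-V/def2-TZVP//B3LYP-D3(BJ)/def2-SVP in the gas phase of the acetoxy member lies 2.1 kcal/mol below that of the methyl member.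

That settles the energy, but what of the structures? The transition states come next, bond by bond. The charges are IAO charges and the bond orders are of Wiberg's kind, in the IAO basis, at B3LYP-D3(BJ)/def2-SVP. The group stands on C4. Does C4-C5 differ between the members, and do the charges on C9 and C6? The two members are about the same in the share of its change in bond order that C4-C5 has made, the charge on C9 and the charge on C6, all at the transition state. And how far has C9-C6 come? C9-C6 has made 38% of its change in bond order at the transition state of the methyl member, and C9-C6 has made 43% of its change in bond order at the transition state of the acetoxy member.

What sits on the substituted carbon itself? The charge on C4 at the transition state of the acetoxy member, 0.09 e, is more positive than that at the transition state of the methyl member, -0.06 e. Its partner in the new bond, C5, carries -0.18 e on C5 at the transition state of the methyl member in one case and -0.20 e on C5 at the transition state of the acetoxy member in the other.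

Where on the path do these structures stand? The transition state is early in both members. And where does the step end? The reaction energy in electronic energy between the separate, relaxed molecules of the two sides at ωB97M-V/def2-TZVP//B3LYP-D3(BJ)/def2-SVP in the gas phase for the methyl member, -48.3 kcal/mol, and that for the acetoxy member, -48.5 kcal/mol, are about the same.

What of the method that supplied the geometries? The barrier in electronic energy above the separated molecules at B3LYP-D3(BJ)/def2-SVP in the gas phase for the methyl member, 10.0 kcal/mol, is higher than that for the acetoxy member, 7.3 kcal/mol.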